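`[H]/N=[C:4](N)\[CH:5]=[C:2](\C)[C:7](C)=O`

Question: what does exchanging the methyl group on C2 for an amino group do to the barrier of this fragmentation, and what does each saddle point show?

Read the structures as drawn. The methyl member is `[H]/N=[C:4](N)\[CH:5]=[C:2](\C)[C:7](C)=O`, the amino member `[H]/N=[C:4](N)\[CH:5]=[C:2](\N)[C:7](C)=O`. In both, C2 carries the acetyl carbon C7 and is doubly bonded to C5. C5 is bonded to the amidine carbon C4. Between reactant and products C7-C4 forms, while C7-C2 breaks and C4-C5 breaks. The products are `[H]/N=[C:4](/N)[C:7](C)=O`, common to both members, and an alkyne, `[CH:5]#[C:2]C` or `[CH:5]#[C:2]N`. At the saddle point the reacting atoms C7, C2, C5 and C4 form a ring of four atoms. The varied group sits directly on C2, an atom that gives up its bond to C7 and stays in the alkyne.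

From the structures alone, the forecaster reasoned, mistakenly, that the amino group on C2 conjugates with the carbonyl group at C7 in a push-pull manner; with both groups on C2, the amino group donates instead towards C5 and the amidine. From that mistaken premise, it reasoned that the supposed conjugation with the carbonyl group would stabilise the reactant and give C7-C2 some double-bond character. The forecaster expected this stabilisation to be thrown away when C7-C2 is cleaved, and it thought the amino alkyne would recover only a small part of it. The methyl group was thought to give the reactant no such conjugation to give up. The forecaster therefore expected the methyl member to have the lower barrier, with a gap of several units between the two.

For the convention, energies are given in electronic energy at B3LYP-D3/TZVP in the gas phase, unless something else is named, and a barrier is counted from the reactant as the data set optimised it on its own. The energies are the RGD1 data set's own, at B3LYP-D3/TZVP; the set assigned each saddle point to its reaction with a trained classifier and reports no path followed from any of them at a DFT level; bond orders and charges are ours, at B3LYP-D3(BJ)/def2-SVP on the data set's geometries. On which member: the blind forecast that the methyl member would have the lower barrier holds: the barrier in electronic energy at B3LYP-D3/TZVP in the gas phase (above the reactant as the data set optimised it on its own) for the amino member, 97.5 kcal/mol, is higher than that for the methyl member, 96.0 kcal/mol. As to the size of the difference, the blind forecast of 5.0 kcal/mol for the gap by which the methyl member would lie below the other, both barriers taken in electronic energy at B3LYP-D3/TZVP in the gas phase (above the reactant as the data set optimised it on its own), came out 3.5 kcal/mol too large. From one member to the other, the barrier in electronic energy at B3LYP-D3/TZVP in the gas phase (above the reactant as the data set optimised it on its own) of the amino member lies 1.5 kcal/mol above that of the methyl member.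

Now the two saddle points; the bond orders are of Wiberg's kind, in the IAO basis, at B3LYP-D3(BJ)/def2-SVP on the data set's geometries. The group stands on C2. The bond to ask about next is C7-C2, and here the share of its change in bond order that C7-C2 has made at the transition state of the amino member, 22%, is smaller than that at the transition state of the methyl member, 29%. Within the methyl member, at the transition state of the methyl member, C7-C4 is further along than C7-C2, and C4-C5 is further along than C7-C2 at the transition state of the methyl member. Within the amino member, C7-C4 is further along than C7-C2 at the transition state of the amino member, and at the transition state of the amino member, C4-C5 is further along than C7-C2. For the remaining shares, the two members are about the same in the mean share of their change in bond order that the three forming and breaking bonds have made, the share of its change in bond order that C7-C4 has made and the share of its change in bond order that C4-C5 has made, all at the transition state. On how evenly the bonds change, the synchronicity at the transition state of the methyl member, 0.77, is larger than that at the transition state of the amino member, 0.71. On position, the transition state is central in both members. For the product side, the reaction energy in electronic energy at B3LYP-D3/TZVP in the gas phase (between the molecules of the two sides, each as the data set optimised it on its own) for the methyl member, 34.0 kcal/mol, is lower than that for the amino member, 41.2 kcal/mol.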